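What sits on the reacting atoms? The reaction as drawn is `C[Si](C)(C)[N:4]=[N+:1]=[N-:2].COC(=O)C[C:5]#[CH:7]>>COC(=O)C[c:5]1[n:4]([Si](C)(C)C)[n:1][n:2][cH:7]1`. Its partner in this pair starts from `N#CC[N:4]=[N+:1]=[N-:2]` and meets the same alkyne, `[CH:7]#[C:5]CC(=O)OC`. Two bonds must form, N4-C5 and N2-C7. The group that varies stands on N4, an atom that gains a bond. In the trimethylsilyl member, silicon is bonded directly to N4. In the cyanomethyl member, N4 carries a methylene, and the cyano group sits on that methylene. On the alkyne, C5 carries the methylene of the ester side chain and C7 carries a hydrogen.

What should the group on N4 do to the barrier? The forecaster reasoned that the azide's occupied frontier orbital would meet the alkyne's empty frontier orbital on this path. Silicon on N4 should push electron density into the azide and raise that orbital. The cyano group should pull density through the methylene and lower that orbital. The forecaster expected any penalty from the size of the silyl group near C5 to count for less than this electronic advantage. The forecaster expected the trimethylsilyl member to have the lower barrier, and it guessed a size for the gap.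

Unless something else is named, an energy here is an electronic energy at ωB97M-V/def2-TZVP on geometries from B3LYP-D3(BJ)/def2-SVP in the gas phase and a barrier is counted from the separated molecules. The blind forecast that the trimethylsilyl member would have the lower barrier does not hold: the barrier in electronic energy above the separated molecules at ωB97M-V/def2-TZVP//B3LYP-D3(BJ)/def2-SVP in the gas phase for the trimethylsilyl member, 19.8 kcal/mol, is higher than that for the cyanomethyl member, 15.7 kcal/mol. On the size of the gap, the blind forecast of 2.0 kcal/mol for the gap by which the trimethylsilyl member would lie below the other, both barriers taken in electronic energy above the separated molecules at ωB97M-V/def2-TZVP//B3LYP-D3(BJ)/def2-SVP in the gas phase, came out 6.1 kcal/mol too large. In the calculation, the barrier in electronic energy above the separated molecules at ωB97M-V/def2-TZVP//B3LYP-D3(BJ)/def2-SVP in the gas phase of the trimethylsilyl member lies 4.1 kcal/mol above that of the cyanomethyl member.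

The transition states come next. Bond orders are Wiberg bond orders in the IAO basis, at B3LYP-D3(BJ)/def2-SVP. N4-C5 is the bond that touches the changed group, and N2-C7 joins the other end of the azide to C7. How far has each come in the two members? The two members are about the same in the mean share of their change in bond order that the two forming bonds have made, the share of its change in bond order that N4-C5 has made, the share of its change in bond order that N2-C7 has made and the synchronicity, all at the transition state. The transition state is early in both members. Within the trimethylsilyl member, N2-C7 and N4-C5 are about equally far along at the transition state of the trimethylsilyl member.

Where does each step end? Each product holds a ring of five atoms, with the varied group still on N4. For these two products, the reaction energy in electronic energy between the separate, relaxed molecules of the two sides at ωB97M-V/def2-TZVP//B3LYP-D3(BJ)/def2-SVP in the gas phase for the cyanomethyl member, -78.2 kcal/mol, is lower than that for the trimethylsilyl member, -69.5 kcal/mol.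

In a second comparison of barriers, the barrier in electronic energy above the separated molecules at B3LYP-D3(BJ)/def2-SVP in the gas phase for the cyanomethyl member, 8.7 kcal/mol, is lower than that for the trimethylsilyl member, 12.6 kcal/mol.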